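`CO[c:6]1[cH:3][cH:9]o[cH:7]1.FC(F)(F)[CH:8]=[O:2]>>CO[C:6]1=[CH:3][C@H:9]2O[C@@H:7]1[O:2][C@@H:8]2C(F)(F)F`

`CO[c:6]1[cH:3][cH:9]o[cH:7]1.C[CH:8]=[O:2]>>CO[C:6]1=[CH:3][C@H:9]2O[C@@H:7]1[O:2][C@@H:8]2C`

The two reactions drawn here belong to one class: read from left to right, each is a hetero-Diels-Alder reaction of a diene with a heterodienophile.

The trifluoromethyl member and the methyl member start from the same furan, a five-membered ring that runs C6, C3, C9, the ring oxygen, C7 and back to C6, with a methoxy group on C6. C9 and C7 are the two ring carbons bonded to that oxygen, and they are the ends of the diene. The other molecule in each reaction is an aldehyde, with C8 as its carbonyl carbon and O2 as its carbonyl oxygen. Two new bonds form, the same in both reactions: C9-C8 and C7-O2. C8-O2 drops to a single bond. Inside the furan, C9-C3 and C6-C7 each drop to a single bond, and C3-C6 rises to a double bond. No atom leaves either molecule. The one group that changes sits on C8, an atom that gains a bond: trifluoroacetaldehyde brings a trifluoromethyl group in the trifluoromethyl member, and acetaldehyde brings a methyl group in the methyl member. Each product is a bridged bicycle: a six-membered ring of C7, C6, C3, C9, C8 and O2, with the furan oxygen spanning C7 and C9. The methoxy group remains on C6, and the varied group remains on C8.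

No structure is optimised anew in the solvent model: the geometries are the gas-phase ones; which barrier is the lower is said only for gaps over 1.0 kcal/mol; the kind of energy and the level stay the same throughout: electronic energy, at B3LYP-D3(BJ)/def2-SVP; the zero of both barriers is the separated molecules.

In the gas phase one finds a barrier of 13.1 kcal/mol for the trifluoromethyl member and of 24.2 kcal/mol for the methyl member, a gap of 11.1 kcal/mol with the trifluoromethyl member as the lower.

In a conductor-like polarizable continuum model of toluene the barrier is 12.4 kcal/mol for the trifluoromethyl member and 24.6 kcal/mol for the methyl member: the two lie 12.2 kcal/mol apart, and the trifluoromethyl member has the lower barrier.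

Going from the gas phase to the conductor-like model of toluene, the barrier of the trifluoromethyl member moves by -0.7 kcal/mol, that of the methyl member by +0.4 kcal/mol; with its sign, as the methyl member's barrier less the trifluoromethyl member's, the gap reads +11.1 kcal/mol and then +12.2 kcal/mol: a move of 1.1 kcal/mol.

Across 507 counted pairs of 515 reactions in this class, a barrier's move has a median size of 0.5 kcal/mol, a gap's move one of 0.3 kcal/mol, and eight of ten gaps move by no more than 0.7 kcal/mol; of the 355 pairs whose gap is called in the gas phase, the order in the conductor-like model of toluene is the same in 337, the reverse in none and too close to call in 18; the count takes in this pair too.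

Should a further pair of this class come up, the gap in the gas phase carries over to the conductor-like model of toluene as it is, within 0.7 kcal/mol in eight cases of ten; against a gap's 0.3 kcal/mol, a barrier's own median move is 0.5 kcal/mol: more, but not twice as much; how true the continuum model is lies outside these numbers.

Worked on this pair: a move of 1.1 kcal/mol, beyond the allowance of 0.7 kcal/mol; and the order stands: the lower barrier is the trifluoromethyl member's in the gas phase and in the conductor-like model of toluene.

How often such an estimate holds was counted on some computed cases of the class; for further cases it may hold less often.

Each member's transition state is the exo one; the endo paths are not compared here.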